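`COC[NH2+:9][BH3-:6].Fc1cccc([CH:5]=[O:4])c1`

Two bonds have to be made here, H9-O4 and H6-C5, and two have to be broken, H9-N9 and B6-H6, in the reaction `COC[NH2+:9][BH3-:6].Fc1cccc([CH:5]=[O:4])c1>>COC[NH:9][BH2:6].Fc1cccc([CH2:5][OH:4])c1`. Start on the left. The amine borane `[BH3-:6][NH2+:9]COC` has boron B6 joined directly to nitrogen N9. B6 carries H6 and two other hydrogens, and N9 carries H9, one other hydrogen and a methoxymethyl group. As drawn, N9 has a formal plus charge and B6 a formal minus charge. The partner `[O:4]=[CH:5]c1cccc(F)c1` is a benzene ring that bears a fluorine and a carbonyl group, with one ring carbon between the two. C5 of that group carries one hydrogen and is double-bonded to O4.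

Now follow the two hydrogens that move. H6 has to go from B6 to C5, and H9 has to go from N9 to O4. On the right side, `[BH2:6][NH:9]COC` has neither H6 nor H9, and the formal charges on N9 and B6 are gone. In `[OH:4][CH2:5]c1cccc(F)c1`, the former H6 sits on C5 and the former H9 sits on O4, and C5-O4 drops to a single bond. The fluorine and the ring stay as drawn on both sides, and so does the methoxymethyl group.

The step drawn here, read from left to right, is a transfer of two hydrogens from an amine borane to a carbonyl group. Along the path the bonds change in one stage. For reading the path, by bond order is meant the Wiberg bond order in the IAO basis, by charge the IAO charge. For what comes next, unless something else is named, an energy here is an electronic energy at B3LYP-D3(BJ)/def2-SVP in the gas phase and a barrier is counted from the complex of the two partners.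

Partway up the climb, where do H6 and H9 stand between the atoms they leave and the atoms they join? 26% into the stretch of the path in which the bonds change, the electronic energy at B3LYP-D3(BJ)/def2-SVP in the gas phase stands at 11.0 kcal/mol above the complex of the two partners; H9-O4 is 1.51 Å long (bond order 0.17), H6-C5 is 1.59 Å long (0.23), H9-N9 is 1.07 Å long (0.72), B6-H6 is 1.27 Å long (0.70).

How high is the barrier of this step? In the calculation the step has a barrier that comes to 13.0 kcal/mol in electronic energy above the complex of the two partners at B3LYP-D3(BJ)/def2-SVP in the gas phase. Beside it stands a barrier that comes to 16.0 kcal/mol in electronic energy above the complex of the two partners at ωB97M-V/def2-TZVP//B3LYP-D3(BJ)/def2-SVP in the gas phase.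

Where does the transition state lie? 37% of the stretch of the path in which the bonds change lies before the transition state, and judged by how far the bond changes have come, the transition state is early.

On the other side of the barrier, what has become of H9-N9 and B6-H6, and how do H9-O4 and H6-C5 stand? 98% into the stretch of the path in which the bonds change, the electronic energy at B3LYP-D3(BJ)/def2-SVP in the gas phase stands at 8.0 kcal/mol below the complex of the two partners; H9-O4 is 0.97 Å long (bond order 0.80), H6-C5 is 1.11 Å long (0.91), H9-N9 is 1.93 Å long (0.07), B6-H6 is 2.22 Å long (0.03).

The path goes on beyond the point at 98% of that stretch: the energy there is still 4.9 kcal/mol above the minimum at the product end of the path. The step comes with a reaction energy that comes to -12.9 kcal/mol in electronic energy between the minima at the two ends of the path at B3LYP-D3(BJ)/def2-SVP in the gas phase.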